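The bonds to be made in `C[CH:7]=[C:4]=O.CCO[CH:1]=[CH2:3]>>CCO[C@@H:1]1[C:4](=O)[C@@H:7](C)[CH2:3]1` are C7-C3 and C4-C1, two new carbon-carbon bonds. The step drawn here, read from left to right, is a [2+2] cycloaddition of a ketene with an alkene to a cyclobutanone. The left side holds methylketene, `C[CH:7]=[C:4]=O`, with the methyl group on C7, and ethyl vinyl ether, `[CH2:3]=[CH:1]OCC`, with the ethoxy group on C1 and with C3 as the methylene end of the alkene. The right side holds one molecule, `CCO[C@H:1]1[CH2:3][C@H:7](C)[C:4]1=O`, built on a four-membered carbon ring. C7-C3 joins the methyl-bearing carbon of the ketene to the methylene end of the alkene, and C4-C1 joins the ketene carbon that carries the oxygen to the ethoxy-bearing carbon. C7-C4 drops to a single bond, and C1-C3 drops to a single bond. C4 ends as the carbonyl carbon of the ring. C1 and C7, double-bonded carbons on the left, are drawn on the right as stereocentres, each with a defined configuration. Both reaction energies are differences between the separate, relaxed molecules of the two sides, product side less reactant side; throughout this class two molecules become one; the geometries, the harmonic frequencies and the energies all come from one level, B3LYP-D3(BJ)/def2-SVP in the gas phase; each species counts as an ideal gas at 1 atm, 298.15 K. The correction of this step is +16.2 kcal/mol: its reaction energy is -22.7 kcal/mol in electronic energy and -6.5 kcal/mol in free energy. The entropy term alone comes to +13.5 kcal/mol: the product is one molecule where two moved and turned freely, and that motion is now vibration; zero-point energy and thermal enthalpy make up the other +2.7 kcal/mol of the correction. Over all 22,021 computed steps in which two molecules become one, whatever their class, none larger than 28 non-hydrogen atoms, around a median of +18.1 kcal/mol, four in five of the corrections lie from +16.1 kcal/mol to +19.7 kcal/mol; for a similar step of a class not counted here: add 18.1 kcal/mol to its electronic reaction energy; margin 2.0 kcal/mol. The margin is too narrow for some kinds of joining, though, whose correction is only about 15 kcal/mol. In this one class 85 steps are counted: median correction +17.1 kcal/mol, four fifths of them between +16.0 kcal/mol and +18.3 kcal/mol; this step's own correction lies inside that range. On a further step of the class the estimate of the reaction energy in free energy is its electronic reaction energy plus 17.1 kcal/mol, give or take 1.2 kcal/mol, that range's farthest reach from its median; a margin here is on the correction alone, not on the reaction energy's own accuracy. On this step the coarser rule gives -4.6 kcal/mol against -6.5 kcal/mol computed: 1.9 kcal/mol apart, inside the coarser rule's margin of 2.0 kcal/mol. By the class's median, -22.7 kcal/mol plus 17.1 kcal/mol, the estimate for this step is -5.6 kcal/mol: a gap of 0.9 kcal/mol to the computed -6.5 kcal/mol, inside the class's margin of 1.2 kcal/mol; of the two the class's rule lands nearer.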